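The propyl member is drawn as `CCC[C-:1]([C:8](C)=[CH2:6])[N+:4](C)=[CH2:5]>>CCC[C:1]1=[C:8](C)[CH2:6][CH2:5][N:4]1C`, and the 3,5-difluorophenyl member as `C[C:8](=[CH2:6])[C-:1](c1cc(F)cc(F)c1)[N+:4](C)=[CH2:5]>>C[C:8]1=[C:1](c2cc(F)cc(F)c2)[N:4](C)[CH2:5][CH2:6]1`. Read from left to right, both reactions drawn here are of one class: each is a 1,5-electrocyclisation of a C-vinyl azomethine ylide.

Common to both reactions is an open chain of five heavy atoms, C5, N4, C1, C8 and C6, along with every substituent on it except one. N4 carries a formal positive charge, a methyl group and a double bond to the methylene carbon C5. C1 carries the formal negative charge and is bonded to N4 and to C8. C8 bears a methyl group and a double bond to the methylene carbon C6. The reaction joins the two ends of this chain: C5-C6 forms, and the drawing shows no bond breaking. In the same step N4-C5 drops to a single bond, C8-C6 drops to a single bond, and C1-C8 rises to a double bond. The one group that is changed stands on C1: the propyl member has a straight three-carbon chain there, and the 3,5-difluorophenyl member has a benzene ring bearing fluorine at both meta positions. C1 is one end of C1-C8 and lies two bonds from C5 and two bonds from C6. Each product is a neutral molecule with a five-membered ring of four carbons and one nitrogen. That ring holds one carbon-carbon double bond, whose carbons carry the methyl group and the changed group, and the ring nitrogen keeps its methyl group.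

All barriers here come from one level, B3LYP-D3(BJ)/def2-SVP, in the gas phase; both kinds of energy rest on the geometries computed at B3LYP-D3(BJ)/def2-SVP, and the harmonic frequencies are computed there too; the zero of both barriers is the reactant at its lowest located minimum; a gap is called only where it is larger than 1.0 kcal/mol; zero-point-corrected means that the zero-point energy of the harmonic vibrations is added to the electronic energy. The propyl member comes to a barrier of 8.8 kcal/mol in electronic energy, the 3,5-difluorophenyl member to one of 11.2 kcal/mol: the propyl member has the lower barrier, by 2.4 kcal/mol. In the zero-point-corrected energy the calculation gives 8.6 kcal/mol for the propyl member and 11.2 kcal/mol for the 3,5-difluorophenyl member; the propyl member's is the lower by 2.6 kcal/mol. From electronic energy to the zero-point-corrected energy the propyl member's barrier moves by -0.2 kcal/mol and the 3,5-difluorophenyl member's by 0.0 kcal/mol; with its sign, as the 3,5-difluorophenyl member's barrier less the propyl member's, the gap reads +2.4 kcal/mol and then +2.6 kcal/mol: a move of 0.2 kcal/mol. Taking the counted pairs of the class together, 154 pairs of 112 reactions, the same change of the kind of energy moves a barrier by 0.2 kcal/mol in the median and a pair's gap by 0.1 kcal/mol, sizes without sign; eight of ten gaps move by 0.3 kcal/mol or less; of the 79 pairs whose gap is called in electronic energy, the order in the zero-point-corrected energy is the same in 78, the reverse in none and too close to call in 1; this pair is among those counted. Where a further pair of the class comes in, the gap in electronic energy carries over to the zero-point-corrected energy as it is, within 0.3 kcal/mol in eight cases of ten; a single barrier is another matter: its median move, 0.2 kcal/mol, is at least twice the gap's, 0.1 kcal/mol; none of these numbers says how accurate the harmonic treatment is. Here the gap moves by 0.2 kcal/mol, which is within the allowance of 0.3 kcal/mol; the pair's order holds: the propyl member has the lower barrier in electronic energy and in the zero-point-corrected energy.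

How often such an estimate holds was counted on some computed cases of the class; for further cases it may hold less often.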